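At one end of a three-carbon chain sits a boron atom bearing two methoxy groups, and at the other end sits a phenyl ring bearing two fluorine atoms: `CO[B:2](OC)[CH2:9]/[CH:4]=[CH:6]/c1cc(F)cc(F)c1>>CO[B:2](OC)[C@@H:6](c1cc(F)cc(F)c1)[CH:4]=[CH2:9]`. As drawn, from left to right, this step is a 1,3-borotropic shift of an allylboron compound.

The starting molecule is a dimethyl boronic ester. Boron B2 bears its two methoxy oxygens and one carbon, the methylene carbon C9, and it carries no formal charge. C9 is joined to C4, which bears one hydrogen and a double bond to C6. C6 bears one hydrogen and the phenyl ring, whose two fluorine atoms stand meta to the ring carbon attached to C6 and meta to each other. The alkene is drawn trans, with C9 and the ring on opposite sides of the double bond. B2 is attached at one end of the allyl unit, and C6 is the other end, two bonds away from C9 through C4.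

Four bonds change in this step. The B2-C9 bond breaks and the new B2-C6 bond forms, so boron exchanges one carbon partner for another. C9-C4 rises to a double bond, and C4-C6 drops to a single bond. The product is an isomer of the reactant, with a terminal vinyl group in place of the internal alkene. C6 now bears boron, the phenyl ring, the vinyl carbon C4 and one hydrogen: four different groups, so C6 is a stereocentre, drawn with one configuration. The reactant has no stereocentre. The methoxy groups and the fluorine atoms stay where they were, and each carbon of the chain keeps its hydrogens.

On geometries from B3LYP-D3(BJ)/def2-SVP throughout: electronic energies in the gas phase, with barriers from the reactant at its lowest located minimum. At M06-2X/def2-TZVP this step's barrier is 40.6 kcal/mol, at ωB97M-V/def2-TZVP 42.3 kcal/mol: a move by +1.7 kcal/mol. The 49 steps of its class computed alike show +1.6 kcal/mol in the median for that change, eight of ten between +1.3 kcal/mol and +1.7 kcal/mol: this step lies at the upper edge of that span. In eight of ten or more of these steps the class's median, added to the barrier at M06-2X/def2-TZVP, gave the barrier at ωB97M-V/def2-TZVP to within 0.3 kcal/mol: on a next step of the class computed alike allow for that much. On this step itself 40.6 kcal/mol with the median added gives 42.2 kcal/mol, 0.1 kcal/mol from the 42.3 kcal/mol at ωB97M-V/def2-TZVP: within that allowance; with nothing added the two barriers lie 1.7 kcal/mol apart; this step is one of the 49 steps counted.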